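Let us begin with the bonds that have to be made and broken in `C[C:3](C)=[S+:5][O-:4].C[C:6]#[C:2]C=O>>C[C:3]1(C)[S:5][O:4][C:2](C=O)=[C:6]1C`. Two bonds form, C3-C6 and O4-C2. Nothing is cut through completely. C3-S5 drops to a single bond, and C6-C2 is a triple bond on the left of the arrow and a double bond on the right.

What do you see at the four atoms that take on new partners? C3 is a carbon that carries two methyl groups and is joined to S5. S5 bears the formal positive charge and is joined to O4, which bears the formal negative charge. So the chain C3, S5, O4 has two ends, and each end picks up one alkyne carbon. Now the other molecule. C6 carries a methyl group, and C2 carries the aldehyde group. Which end goes where? Read it off the right-hand side: C3 is joined to C6, the carbon with the methyl group, and O4 is joined to C2, the carbon with the aldehyde group. Walk round the ring of the product and you pass C3, S5, O4, C2 and C6, five atoms.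

The step drawn here, read from left to right, is a 1,3-dipolar cycloaddition of a sulfine (a thiocarbonyl oxide) to an alkyne.

That much you can read from the drawing. It leaves three questions open, and the calculation has to answer them. Where on the path does the transition state lie? How high is it? And do the two new bonds change together or one after the other?

You need the terms of the account as we set off. The level is B3LYP-D3(BJ)/def2-SVP in the gas phase and the energies are given in electronic energy, unless something else is named; a barrier is counted from the complex of the two partners. By bond order is meant the Wiberg bond order in the IAO basis, by charge the IAO charge.

Take the two pairs of atoms that are to be joined, C3 with C6 and O4 with C2, and keep your eye on their distances and bond orders. 24% into the stretch of the path in which the bonds change, the electronic energy at B3LYP-D3(BJ)/def2-SVP in the gas phase stands at 18.7 kcal/mol above the complex of the two partners; C3-C6 is 2.36 Å long (bond order 0.21), O4-C2 is 2.31 Å long (0.15).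

Keep walking until you reach the top of the climb. Where is it? The transition state comes at 37% of the stretch of the path in which the bonds change. Judged by how far the bond changes have come, the transition state is early.

How high is that top? The climb comes out as a barrier of 20.6 kcal/mol in electronic energy above the complex of the two partners at B3LYP-D3(BJ)/def2-SVP in the gas phase. Beside it stands a barrier of 28.0 kcal/mol in electronic energy above the complex of the two partners at ωB97M-V/def2-TZVP//B3LYP-D3(BJ)/def2-SVP in the gas phase.

Now the third question, on the two new bonds. Along the path the bonds change in one stage. Where does each of them reach its midpoint? C3-C6 is half changed at 45% of the stretch of the path in which the bonds change, and O4-C2 is half changed at 58% of that stretch.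

One stop remains on this stretch. Look again at the distances between C3 and C6 and between O4 and C2. 98% into the stretch of the path in which the bonds change, the electronic energy at B3LYP-D3(BJ)/def2-SVP in the gas phase stands at 27.9 kcal/mol below the complex of the two partners; C3-C6 is 1.58 Å long (bond order 0.95), O4-C2 is 1.44 Å long (0.96). At 98% of that stretch the path is not yet at its end: the energy there lies 24.2 kcal/mol above the minimum at the product end of the path. The calculation gives a reaction energy in electronic energy between the minima at the two ends of the path at B3LYP-D3(BJ)/def2-SVP in the gas phase that comes to -52.1 kcal/mol. A basis as small as def2-SVP describes oxidised sulfur poorly. With the geometries unchanged, a better level, ωB97M-V/def2-TZVP, gives this step a reaction energy of -43.4 kcal/mol.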